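`COC(=O)[N-:1]/[N+:5](C)=[N:8]/C.C[C:4]#[C:9]C(F)(F)F`

Let us look at what stands on the board. In the chain of three nitrogens, N1 carries the ester group and the formal negative charge, N5 carries a methyl group and the formal positive charge, and N8 carries a methyl group and a double bond to N5. On the triple bond, C4 carries a methyl group and C9 carries the trifluoromethyl group. Here is the step: `COC(=O)[N-:1]/[N+:5](C)=[N:8]/C.C[C:4]#[C:9]C(F)(F)F>>COC(=O)[N:1]1[N:5](C)[N:8](C)[C:4](C)=[C:9]1C(F)(F)F`. As drawn, from left to right, this step is a 1,3-dipolar cycloaddition of an azimine to an alkyne.

We read across the arrow. N8-C4 and N1-C9 are new bonds, and a ring of five atoms closes. C4-C9 drops to a double bond, and N8-N5 drops to a single bond.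

One saddle point stands between the two ends, and we want to put a number on it. How high is it? High above what: the two molecules apart, or the two already lying together in a complex? And how does the number move when we keep the geometries and change the level?

We need a convention before any energy: energies are given in electronic energy at ωB97M-V/def2-TZVP//B3LYP-D3(BJ)/def2-SVP in the gas phase, unless something else is named, and a barrier is counted from the separated molecules. The calculation finds a barrier in electronic energy above the separated molecules at ωB97M-V/def2-TZVP//B3LYP-D3(BJ)/def2-SVP in the gas phase that comes to 13.5 kcal/mol.

Now the zero. The same saddle point also carries a barrier in electronic energy above the complex of the two partners at ωB97M-V/def2-TZVP//B3LYP-D3(BJ)/def2-SVP in the gas phase that comes to 20.9 kcal/mol. Both zeros are now on the board. How far apart do they lie at the level of the geometries? Counted from the complex of the two partners the barrier in electronic energy at B3LYP-D3(BJ)/def2-SVP in the gas phase is 11.2 kcal/mol higher than counted from the separated molecules. Keep basis-set superposition in mind: with a double-zeta basis, partners that sit close use each other's basis functions, so the complex and the saddle point both come out a few kcal/mol too low relative to the separated molecules.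

We turn to the level and keep every geometry in place. The barrier in electronic energy above the separated molecules in the gas phase, always with the saddle point and the minima on both sides as optimised at B3LYP-D3(BJ)/def2-SVP, comes to 6.5 kcal/mol at B3LYP-D3(BJ)/def2-SVP, 9.3 kcal/mol at M06-2X/6-31G(d), 14.6 kcal/mol at M06-2X/def2-TZVP, 16.1 kcal/mol at ωB97X-D/def2-TZVP and 13.5 kcal/mol at ωB97M-V/def2-TZVP. Each of these can be set against the level of the geometries, and we write three of those shifts on the board. Going from B3LYP-D3(BJ)/def2-SVP to M06-2X/6-31G(d)//B3LYP-D3(BJ)/def2-SVP, in electronic energy in the gas phase, raises the barrier, counted from the separated molecules, by 2.7 kcal/mol. Next, going from B3LYP-D3(BJ)/def2-SVP to M06-2X/def2-TZVP//B3LYP-D3(BJ)/def2-SVP, in electronic energy in the gas phase, raises the barrier, counted from the separated molecules, by 8.1 kcal/mol. And going from B3LYP-D3(BJ)/def2-SVP to ωB97X-D/def2-TZVP//B3LYP-D3(BJ)/def2-SVP, in electronic energy in the gas phase, raises the barrier, counted from the separated molecules, by 9.6 kcal/mol.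

Where does the step lead? The drawn product holds the ring of five atoms, with C4 and C9 joined by a double bond. The step has a reaction energy of -56.8 kcal/mol in electronic energy between the minima at the two ends of the path at ωB97M-V/def2-TZVP//B3LYP-D3(BJ)/def2-SVP in the gas phase. It also has a reaction energy of -54.3 kcal/mol in electronic energy between the minima at the two ends of the path at B3LYP-D3(BJ)/def2-SVP in the gas phase.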